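I start with the drawings. The trifluoromethyl member runs as `FC(F)(F)[C:1]#[N+:5][S-:4].C/[N:2]=[CH:3]/CC(F)(F)F>>C[N:2]1[C:1](C(F)(F)F)=[N:5][S:4][C@@H:3]1CC(F)(F)F`. The hydrogen member runs as `[CH:1]#[N+:5][S-:4].C/[N:2]=[CH:3]/CC(F)(F)F>>C[N:2]1[CH:1]=[N:5][S:4][C@H:3]1CC(F)(F)F`. The one change stands on C1: there the trifluoromethyl member carries its trifluoromethyl group and the hydrogen member its hydrogen. C1 is itself a reacting atom. It gains a bond to N2. The partner is the same in both, `C/[N:2]=[CH:3]/CC(F)(F)F`, with a methyl group on N2 and, on C3, a methylene that carries a trifluoromethyl group of its own.

Now I read off the bonds. Two bonds form, C1-N2 and S4-C3. C1-N5 is drawn triple on the left and double on the right. N2-C3 is drawn double on the left and single on the right. The product holds a ring of five atoms.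

I have my questions. What does the change on C1 do to the barrier? What does it do to each new bond at the transition state? How evenly do those bonds change? Where does the step end?

I begin with the barrier. A word on the energies: the level is ωB97M-V/def2-TZVP//B3LYP-D3(BJ)/def2-SVP in the gas phase and the energies are given in electronic energy, unless something else is named; a barrier is counted from the separated molecules. On the barrier itself, going from the hydrogen member to the trifluoromethyl member lowers the barrier in electronic energy above the separated molecules at ωB97M-V/def2-TZVP//B3LYP-D3(BJ)/def2-SVP in the gas phase by 5.1 kcal/mol, from 4.1 kcal/mol to -1.0 kcal/mol.

I go to the transition states, with a word on the measure: by bond order is meant the Wiberg bond order in the IAO basis, at B3LYP-D3(BJ)/def2-SVP. The transition state is early in both members.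

C1 carries the group. The next bond to ask about is C1-N2. Does its share differ between the members, and does the mean share of the two forming bonds? The two members are about the same in the mean share of their change in bond order that the two forming bonds have made and the share of its change in bond order that C1-N2 has made, all at the transition state.

S4 lies two bonds from C1, through N5. How far has S4-C3 come in each member? The share of its change in bond order that S4-C3 has made at the transition state of the trifluoromethyl member, 9%, is smaller than that at the transition state of the hydrogen member, 16%.

I stay with the trifluoromethyl member and compare its two forming bonds. At the transition state of the trifluoromethyl member, S4-C3 is less advanced than C1-N2.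

Now I ask how evenly the bonds change. The synchronicity at the transition state of the trifluoromethyl member, 0.52, is smaller than that at the transition state of the hydrogen member, 0.74.

I turn to the end of the step. The reaction energy in electronic energy between the separate, relaxed molecules of the two sides at ωB97M-V/def2-TZVP//B3LYP-D3(BJ)/def2-SVP in the gas phase for the hydrogen member, -49.0 kcal/mol, is higher than that for the trifluoromethyl member, -55.3 kcal/mol.

I take one more look at the two barriers, from the calculation that gave the structures. The barrier in electronic energy above the separated molecules at B3LYP-D3(BJ)/def2-SVP in the gas phase for the hydrogen member, -0.2 kcal/mol, is higher than that for the trifluoromethyl member, -5.7 kcal/mol.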